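What does the barrier of this step come to, and what margin do I keep on a further reaction of its class?

Begin with the groups at the reacting atoms, read from the reaction as drawn: `O=[C:3]=[CH:9]Cl.C1CC([CH:6]=[O:4])C1>>O=[C:3]1[C@H:9](Cl)[C@H:6](C2CCC2)[O:4]1`. As drawn, from left to right, this step is a [2+2] cycloaddition of a ketene with a carbonyl compound to a beta-lactone.

The ketene here is chloroketene. C3 is the carbon between the two double bonds: one goes to the terminal oxygen, the other to C9, and C3 bears no hydrogen. C9 bears a chlorine atom and a hydrogen atom, and the chlorine stands directly on this reacting carbon. The terminal oxygen on C3 keeps its double bond throughout the drawn change.

The carbonyl compound is an aldehyde, cyclobutanecarbaldehyde. C6 holds a double bond to O4, bears one hydrogen, and is joined to a carbon of a cyclobutane ring. That four-membered carbon ring stands next to C6, and none of its own bonds is among those that change.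

Four labelled atoms take part, two from each molecule. Two bonds form: C9-C6 joins the chlorine-bearing ketene carbon to the aldehyde carbon, and C3-O4 joins the other ketene carbon to the aldehyde oxygen. Two further bonds change their order: C9-C3 drops to a single bond, and C6-O4 drops to a single bond. Nothing breaks in the drawn change, and no atom leaves.

New in the product is a four-membered ring of C3, C9, C6 and O4, a lactone ring with C3 as its carbonyl carbon. C9 and C6 are now both stereocentres in the drawn product, with the chlorine on the one and the cyclobutane ring on the other.

Counted from the separated molecules; in this class two molecules meet at the saddle point; all at B3LYP-D3(BJ)/def2-SVP, geometries and harmonic frequencies too, as ideal gases at 298.15 K and 1 atm each. From electronic to Gibbs free energy a barrier adds three changes: zero-point energy, thermal enthalpy, and entropy times minus the temperature. In electronic energy 12.1 kcal/mol, in free energy 26.1 kcal/mol: this reaction's correction comes to +14.0 kcal/mol. The entropy term alone comes to +13.2 kcal/mol: at the saddle point two molecules move as one unit, and free motion has turned into vibration. In the 380 reactions counted for this class the median correction is +14.2 kcal/mol, four in five from +13.6 kcal/mol to +15.1 kcal/mol; here it lies inside that range. Adding 14.2 kcal/mol to the electronic barrier of each of these reactions gave the one in free energy to within 0.9 kcal/mol in at least four cases in five: the margin to keep. This reaction's own sum, 26.3 kcal/mol, misses the computed 26.1 kcal/mol by 0.2 kcal/mol: inside the margin.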